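Student: What happens when the substrate meets the methyl acrylate, and how high does the barrier lie?

Tutor: Start with the drawing: `CCOC(=O)C[CH:5][C@H]1c2c(cc(O)c(O)c2O)C(=O)O[C@@H]1C(=O)OCC.COC(=O)[CH:6]=[CH2:1]>>CCOC(=O)C[C@@H:5]([C@H]1c2c(cc(O)c(O)c2O)C(=O)O[C@@H]1C(=O)OCC)[CH2:1][CH:6]C(=O)OC`. In the substrate, C5 carries one hydrogen and an unpaired electron. Its neighbours are a methylene bearing an ethyl ester group and a ring carbon. That ring has six members, holds an ester linkage and is fused to a benzene ring with three hydroxyl groups. The ring carbon bonded to the ring oxygen carries a second ethyl ester group. In the methyl acrylate, C6 bears the methyl ester group and C1 is the methylene end of the double bond.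

In kind, the step is an addition of a carbon radical to an alkene that carries an acceptor group.

One bond forms, C5-C1, and C1-C6 drops to a single bond. No bond breaks. In the product the unpaired electron stands on C6, next to the methyl ester group. Now the open questions. How far apart are C5 and C1 at the saddle point, and how much has the alkene bond changed there?

The computed structure shows C5-C1 measuring 2.32 Å at the saddle, next to C1-C6 at 1.35 Å at the saddle. For comparison, the alkene bond shows C1-C6 of length 1.33 Å at the path's reactant end and C1-C6 at 1.48 Å in the path's last minimum. The new bond stands as C5-C1 at 1.55 Å at the product end.

How large is the barrier, then, and where does the step finish? For the energies, barriers count from the complex of the two partners, as gas-phase electronic energy. Energies and geometries are those of a neural network potential, OrbMol v2. The addition of C5 to C1 has a barrier that comes to 3.4 kcal/mol. The step closes with a -25.9 kcal/mol reaction energy from one end of the path to the other. The barrier is counted from a single arrangement and conformer of the partners, and a lower one may exist. The potential stands in for ωB97M-V in def2-TZVPD.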